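`C[C:1](=O)[O:9]/[C:6](C)=[CH:4]\[C:2](c1cc(F)cc(F)c1)=[O:7]`

In the structures as drawn, an acetyl group sits on O9, a methyl group on C6, one hydrogen on C4 and a difluorophenyl group on C2: `C[C:1](=O)[O:9]/[C:6](C)=[CH:4]\[C:2](c1cc(F)cc(F)c1)=[O:7]>>C[C:1](=O)[O:7]/[C:2](c1cc(F)cc(F)c1)=[CH:4]\[C:6](C)=[O:9]`. The step drawn here, read from left to right, is a 1,5-shift of an acyl group between the two oxygens of an enol ester of a 1,3-dicarbonyl compound.

The reactant `C[C:1](=O)[O:9]/[C:6](C)=[CH:4]\[C:2](=[O:7])c1cc(F)cc(F)c1` is that enol ester. Its three-carbon chain runs C6, C4, C2. C6 bears a methyl group and the ester oxygen O9, C4 bears its one hydrogen, and C2 bears the aryl ring and the carbonyl oxygen O7. C1 is the carbonyl carbon of the acetyl group: besides O9 it holds a methyl group and a doubly bonded oxygen of its own, and both of these stay on C1 through the step. The two fluorines occupy the two meta positions of the aryl ring, and no bond of that ring is among those that change. O9 and C2 stand cis across the C4-C6 double bond, as the drawn stereo marks give it.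

Two bonds at C1 change. O9-C1 breaks and O7-C1 forms, so the acetyl group ends on the other oxygen. Four bonds of the path between O7 and O9 change their order: C6-O9 rises to a double bond, C4-C6 drops to a single bond, C2-C4 rises to a double bond, and O7-C2 drops to a single bond. New in the product `C[C:6](=[O:9])/[CH:4]=[C:2](\[O:7][C:1](C)=O)c1cc(F)cc(F)c1` are the ester link at O7 and the carbonyl group at C6, and the aryl ring now stands on an enol carbon, C2, with O7 and C6 cis across the C2-C4 double bond.

On geometries from B3LYP-D3(BJ)/def2-SVP throughout: electronic energies in the gas phase, with barriers from the reactant at its lowest located minimum. The barrier of this step: 12.2 kcal/mol at B3LYP-D3(BJ)/def2-SVP; 13.9 kcal/mol at ωB97M-V/def2-TZVP; the move, +1.7 kcal/mol. Eight of ten of the 160 steps of its class computed alike show a move between +1.0 kcal/mol and +2.9 kcal/mol, with a median of +1.8 kcal/mol: this step lies inside that span. For a next step of this class computed alike: add the class's median to the barrier at B3LYP-D3(BJ)/def2-SVP and allow for 1.1 kcal/mol: so near the sum came to the barrier at ωB97M-V/def2-TZVP in eight of ten or more of these steps. On this step itself 12.2 kcal/mol with the median added gives 14.0 kcal/mol, 0.1 kcal/mol from the 13.9 kcal/mol at ωB97M-V/def2-TZVP: within that allowance.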